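The question is what this step does to its bonds and where it stands among the steps of its class. In `C[N:8]1[C:9](=O)[CH2:6][C@H:3]1c1cccc(C(F)(F)F)c1`, a methyl group sits on N8, a carbonyl oxygen on C9 and two hydrogens on C6, while C3 bears one hydrogen and a phenyl ring with a trifluoromethyl group in the meta position. The step as drawn is `C[N:8]1[C:9](=O)[CH2:6][C@H:3]1c1cccc(C(F)(F)F)c1>>C[N:8]=[C:9]=O.FC(F)(F)c1cccc([CH:3]=[CH2:6])c1`. As drawn, from left to right, this step is a [2+2] cycloreversion of a beta-lactam to an alkene and an isocyanate.

The reactant is one molecule with a four-membered ring, whose atoms in sequence are N8, C9, C6 and C3, and C3 is bonded back to N8. C3 is the one stereocentre of the drawing. The product side holds two molecules. `C[N:8]=[C:9]=O` is methyl isocyanate, a chain of the methyl carbon, N8, C9 and the oxygen. `FC(F)(F)c1cccc([CH:3]=[CH2:6])c1` is a substituted styrene, in which C3 and C6 make up the vinyl group on the phenyl ring. Two bonds break: C6-C9 and C3-N8. They share no atom, so the ring opens into two molecules. No pair of atoms is newly bonded on the product side. C6-C3 rises to a double bond, the alkene of the styrene. N8-C9 rises to a double bond as well, and C9 then has two double bonds, one to N8 and one to its oxygen. N8 has two neighbours in the isocyanate, the methyl carbon and C9. Neither product has a stereocentre.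

The comparison is of electronic energies in the gas phase; the geometries come from B3LYP-D3(BJ)/def2-SVP and stay the same at both levels; reaction energies are differences between the separate, relaxed molecules of the two sides. The reaction energy of this step is 11.5 kcal/mol at B3LYP/def2-SVP, 17.5 kcal/mol at B3LYP-D3(BJ)/def2-SVP; the shift is +6.0 kcal/mol. Over 46 counted steps of this class, the shift has its median at +5.2 kcal/mol; +4.4 kcal/mol to +6.2 kcal/mol holds eight of ten; this step, one of those counted, lies inside that span. For a further step in this class, the class's rule gives its reaction energy at B3LYP-D3(BJ)/def2-SVP as the one at B3LYP/def2-SVP plus 5.2 kcal/mol, allowing 1.0 kcal/mol, that span's farthest reach from its median; that margin is on the change of level alone. Worked on this step, 11.5 kcal/mol plus 5.2 kcal/mol makes 16.7 kcal/mol; the calculation at B3LYP-D3(BJ)/def2-SVP has 17.5 kcal/mol; 0.8 kcal/mol apart, inside the margin.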